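Good morning, everyone, and look at the small ring on the board. Here is the step as drawn: `Fc1ccccc1[C@@H:1]1[CH2:4][C:8](c2ccccc2)=[N:6]1>>Fc1ccccc1/[CH:1]=[N:6]\[C:8](c1ccccc1)=[CH2:4]`. Start on the left, at the reactant end of the path, and walk round the ring with me. It has four atoms: C1, C4, C8 and N6. C1 carries a hydrogen and a phenyl ring with fluorine on the carbon next to the point of attachment. C4 is a methylene carbon, joined to C1 and to C8. C8 carries a plain phenyl group and is double-bonded to N6. N6 is joined to C1 by a single bond, and that completes the ring.

Now go to the right-hand side. You see an open chain. C1 is double-bonded to N6, N6 is single-bonded to C8, and C8, still bearing its phenyl group, is double-bonded to C4, which is now a methylene end. The step drawn here, read from left to right, is a four-electron ring opening of a 1-azetine.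

What has to change between those two drawings? Read it off bond by bond. C4-C1 breaks, and the ring is open. C8-N6 drops to a single bond. C4-C8 rises to a double bond. N6-C1 rises to a double bond. You now have the bonds, so let us settle how we will talk about the numbers. For the energies, energies are given in electronic energy at B3LYP-D3(BJ)/def2-SVP in the gas phase, unless something else is named, and a barrier is counted from the minimum at the reactant end of the path. For the bonds, the bond orders are of Wiberg's kind, in the IAO basis.

Keep your eye on C4-C1 as we walk along the path. At 4% of the stretch of the path in which the bonds change the electronic energy at B3LYP-D3(BJ)/def2-SVP in the gas phase is 14.0 kcal/mol above the minimum at the reactant end of the path, with C4-C1 at 1.75 Å (bond order 0.91).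

Where does the transition state lie? The transition state lies at 44% of the stretch of the path in which the bonds change. How do you grade that position? Judged by how far the bond changes have come, the transition state is central. The path runs in one stage. And where does C4-C1 stand in its change? C4-C1 reaches half of its change at 45% of the stretch of the path in which the bonds change.

How high is the transition state? Its height comes out as a barrier of 35.8 kcal/mol in electronic energy above the minimum at the reactant end of the path at B3LYP-D3(BJ)/def2-SVP in the gas phase. Beside it stands a barrier of 40.4 kcal/mol in electronic energy above the minimum at the reactant end of the path at ωB97M-V/def2-TZVP//B3LYP-D3(BJ)/def2-SVP in the gas phase.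

Look once more at C4-C1, the bond we have been following. At 49% of the stretch of the path in which the bonds change the electronic energy at B3LYP-D3(BJ)/def2-SVP in the gas phase is 35.4 kcal/mol above the minimum at the reactant end of the path, with C4-C1 at 2.21 Å (bond order 0.45). At 49% of that stretch the path is not yet at its end: the energy there lies 37.2 kcal/mol above the minimum at the product end of the path. For the whole step, the calculation gives a reaction energy of -1.8 kcal/mol in electronic energy between the minima at the two ends of the path at B3LYP-D3(BJ)/def2-SVP in the gas phase. This step's reaction energy is better taken from ωB97M-V/def2-TZVP, which on the same geometries gives +3.2 kcal/mol. In electronic energy the step is therefore uphill, not downhill.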